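`C1CCC(/[CH:7]=[S+:1]/[O-:2])C1.FC(F)(F)[C:8]#[CH:3]`

The ring in which the bonds change has five atoms, taken in order around it: C7, S1, O2, C8 and C3. Three of these atoms come from one molecule and two from the other. The reaction as drawn is `C1CCC(/[CH:7]=[S+:1]/[O-:2])C1.FC(F)(F)[C:8]#[CH:3]>>FC(F)(F)[C:8]1=[CH:3][C@H:7](C2CCCC2)[S:1][O:2]1`.

The molecule `C1CCC(/[CH:7]=[S+:1]/[O-:2])C1` supplies C7, S1 and O2. Its chain runs from C7 through a double bond to S1 and on to O2; S1 carries a formal positive charge and O2 a formal negative charge. C7 bears one hydrogen and a cyclopentyl group, and as drawn this group stands trans to O2 across the double bond. The partner, `FC(F)(F)[C:8]#[CH:3]`, supplies C8 and C3, which are joined by a triple bond. C3 bears a hydrogen, and C8 bears a trifluoromethyl group, whose carbon and three fluorines stay outside the ring.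

Two bonds form between the molecules. C7-C3 forms, joining the cyclopentyl-bearing carbon to the hydrogen-bearing carbon of the triple bond, and O2-C8 forms, joining the oxygen end to the carbon that holds the trifluoromethyl group. In the same step, C7-S1 drops to a single bond and C3-C8 drops to a double bond.

The product, `FC(F)(F)[C:8]1=[CH:3][C@H:7](C2CCCC2)[S:1][O:2]1`, is a neutral five-membered ring in which a sulfur and an oxygen stand side by side. The trifluoromethyl group ends up on C8, a ring carbon of the remaining double bond that also carries O2. C3 keeps its hydrogen and forms the other end of that double bond. The cyclopentyl group ends up on C7, a saturated ring carbon that keeps its hydrogen and lies between C3 and S1. The two groups therefore stand on ring carbons with C3 between them, and C7 is drawn with a defined configuration.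

This reaction's class has a card, which rests on 44 reactions of our own computing; each is, as drawn, a 1,3-dipolar cycloaddition of a sulfine (a thiocarbonyl oxide) to an alkyne, and has a path that joins its two ends; all of them are computed here along the path that bonds the substituted carbon of the alkyne to the oxygen end of the dipole, and vary in the group trans to the oxygen on the thiocarbonyl S-oxide's hydrogen-bearing carbon and in the group on the triple bond. A barrier counts from the separated molecules; all energies are electronic, at ωB97M-V/def2-TZVP//B3LYP-D3(BJ)/def2-SVP in the gas phase. From 15.9 kcal/mol to 20.4 kcal/mol run the middle eight tenths of the card's barriers; the median of all is 17.9 kcal/mol. As an estimate for a member left out, the median of the others has a mean absolute error of 1.3 kcal/mol; for 75% of the members it lies within two kcal/mol. Made without this reaction, the estimate is 17.9 kcal/mol. Computed for this reaction itself, the barrier is 19.4 kcal/mol. Among the card's barriers this one lies inside the span that holds eight of ten. The estimate is 1.5 kcal/mol too low; this miss is about as large as the card's mean error, 1.3 kcal/mol. At the saddle point, for C7-C3 the card's middle eight tenths run from 2.06 Å to 2.24 Å, the card's estimate is 2.09 Å, the calculated length 2.23 Å; for O2-C8 the card's middle eight tenths run from 2.13 Å to 2.42 Å, the card's estimate is 2.36 Å, the calculated length 2.15 Å. The saddle point is early, judged by how far the bond changes have come.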